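In the reactant, `CO[B:5](OC)[CH2:8]/[CH:4]=[CH:9]/OC(F)(F)F`, the boron atom B5 carries two methoxy groups and is bonded to the methylene carbon C8; C8 stands next to the alkene carbon C4, and the alkene's other carbon, C9, bears one hydrogen and, through its oxygen, a trifluoromethoxy group. The double bond is drawn trans, with C8 and that oxygen on opposite sides of it. The product is `CO[B:5](OC)[C@H:9](OC(F)(F)F)[CH:4]=[CH2:8]`. As drawn, from left to right, this step is a 1,3-borotropic shift of an allylboron compound. On the product side, the new bond is B5-C9, between boron and the carbon that carries the trifluoromethoxy group. B5-C8 is lost. C4-C9 drops to a single bond, and C8-C4 rises to a double bond. C8 is now the terminal methylene end of a vinyl group, and C4 is that group's inner carbon. C9 in the product is bonded to four different partners: B5, the trifluoromethoxy oxygen, C4 and a hydrogen, so it is a stereocentre, and the product is drawn as one enantiomer. Electronic energies in the gas phase are used throughout; reaction energies are differences between the reactant and the product, each at its lowest located minimum; one set of geometries, optimised at B3LYP-D3(BJ)/def2-SVP, serves both levels. This step's reaction energy is 3.8 kcal/mol at B3LYP/def2-SVP and 2.0 kcal/mol at B3LYP-D3(BJ)/def2-SVP, a shift of -1.8 kcal/mol. In this class, with 211 steps counted, the median shift is -1.9 kcal/mol and eight of ten fall between -2.9 kcal/mol and -0.8 kcal/mol; this step is among those counted and lies inside that span. As to a further step of the class, its reaction energy at B3LYP/def2-SVP less 1.9 kcal/mol stands for the one at B3LYP-D3(BJ)/def2-SVP, with a margin of 1.1 kcal/mol, as far as that span reaches from the median; the margin tells how well the one level can stand in for the other in this class, not how accurate either is. Worked on this step, 3.8 kcal/mol less 1.9 kcal/mol makes 1.9 kcal/mol; the calculation at B3LYP-D3(BJ)/def2-SVP has 2.0 kcal/mol; the two values lie 0.1 kcal/mol apart, inside the margin.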